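What happens to the barrier of `C[C:10]#[N+:9][N-:7][C:2](c1ccc([N+](=O)[O-])cc1)=[C:8](C)[CH3:4]>>C/[CH:10]=[N:9]/[N:7]=[C:2](/c1ccc([N+](=O)[O-])cc1)[C:8](C)=[CH2:4]` when the same structures go through two kinds of calculation, and what does that say for a next step of its class?

The bond to make is H4-C10 and the bond to break is H4-C4: one hydrogen, H4, passes from C4 to C10.

As drawn, from left to right, this step is a [1,6] shift of hydrogen from a methyl group, cis to the dipole on the far carbon of the vinyl group, to the nitrile carbon of an N-vinyl nitrile imine, giving an azine.

This shift is one of two rival steps of this nitrile imine, and this calculation does not show it to beat the other, ring closure to a 4H-pyrazole.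

Look at the reactant as drawn. C10 carries a methyl group and is triple-bonded to N9, which bears a formal positive charge. N9 is singly bonded to N7, which bears a formal negative charge, and N7 is singly bonded to C2. C2 carries a phenyl ring with a nitro group para to C2, and it is double-bonded to C8. C8 carries two methyl groups, and one of them is C4, the carbon that holds H4 and two other hydrogens.

Along the chain from C4 to C10, C4-C8 rises to a double bond and C8-C2 drops to a single bond. C2-N7 rises to a double bond, and N9-C10 drops from a triple to a double bond. The formal charges on N9 and N7 are gone in the product `[CH2:4]=[C:8](C)/[C:2](=[N:7]\[N:9]=[CH:10]\C)c1ccc([N+](=O)[O-])cc1`, where C10 bears the former H4 beside its methyl group and C4 is a methylene end on C8.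

Geometries from B3LYP-D3(BJ)/def2-SVP; on them electronic energies in the gas phase, barriers from the reactant at its lowest located minimum.

At B3LYP-D3(BJ)/def2-SVP this step's barrier is 22.1 kcal/mol, at ωB97M-V/def2-TZVP 24.6 kcal/mol: a move by +2.5 kcal/mol.

Eight of ten of the 99 steps of its class computed alike show a move between -0.2 kcal/mol and +2.3 kcal/mol, with a median of +1.3 kcal/mol: this step lies over the upper end of that span.

A median move of +1.3 kcal/mol is less than the scatter around it: the allowance counts for more than the median; for a next step of this class computed alike, add the class's median to its barrier at B3LYP-D3(BJ)/def2-SVP and allow 1.5 kcal/mol either way for the barrier at ωB97M-V/def2-TZVP: for eight of ten or more of the counted steps the allowance was enough.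

With no median added, this step's two barriers, 22.1 kcal/mol and 24.6 kcal/mol, are 2.5 kcal/mol apart; counting the median in, the sum is 23.4 kcal/mol, the distance 1.2 kcal/mol: within the allowance; that allowance is the span's longer side from the median: a step can lie beyond the end nearer the median and within the allowance.

This step is itself among the 99 steps counted.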